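Start from the groups in `C[C:7]#[N+:1][C-:4](Cl)[C:2](C)=[O:5]>>C[c:7]1[n:1][c:4](Cl)[c:2](C)[o:5]1`: C7 carries a methyl group, C4 a chlorine, and C2 a methyl group and the carbonyl oxygen O5. As drawn, from left to right, this step is a ring closure of a C-acyl nitrile ylide to an oxazole. On the left is an open chain: C7 is triple-bonded to N1, N1 bears the formal plus charge, the neighbouring C4 bears the formal minus charge, and C2 is the acyl carbon, double-bonded to O5. On the right is a five-membered ring with one nitrogen and one oxygen in it and no formal charges. The ring reads C7, N1, C4, C2, O5, and back to C7. The new bond is C7-O5. No bond is gone outright. C2-O5 drops to a single bond, C4-C2 rises to a double bond, and C7-N1 goes from triple to double. Both levels are run on one set of geometries, from B3LYP-D3(BJ)/def2-SVP; all energies are electronic energies in the gas phase; a reaction energy is the difference between the reactant and the product, each at its lowest located minimum. This step's reaction energy reads -42.9 kcal/mol at B3LYP-D3(BJ)/def2-SVP and -51.3 kcal/mol at ωB97M-V/def2-TZVP, a shift of -8.4 kcal/mol. In this class, with 54 steps counted, the same change of level shifts the reaction energy by -7.9 kcal/mol in the median, by -8.7 kcal/mol to -6.6 kcal/mol in eight of ten; among those counted, this step lies inside that span. For a further step of this class, take 7.9 kcal/mol off its reaction energy at B3LYP-D3(BJ)/def2-SVP to estimate the one at ωB97M-V/def2-TZVP, usually to within 1.3 kcal/mol (how far that span reaches from its median); such a margin covers the move from one level to the other and says nothing of the error left at the second. On this step: -42.9 kcal/mol less 7.9 kcal/mol gives -50.8 kcal/mol, against -51.3 kcal/mol at ωB97M-V/def2-TZVP; the difference, 0.5 kcal/mol, is inside the margin; taken over unchanged, the value at B3LYP-D3(BJ)/def2-SVP would lie 8.4 kcal/mol from the one at ωB97M-V/def2-TZVP.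

How often such an estimate holds was counted on some computed cases of the class; for further cases it may hold less often.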